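`C[C:8]1(C)[O:5][CH:6]=[C:1]1C(=O)C(F)(F)F>>C[C:8](C)=[C:1](C(=O)C(F)(F)F)[CH:6]=[O:5]`

`Cc1ccc([C:1]2=[CH:6][O:5][C:8]2(C)C)cc1>>Cc1ccc([C:1]([CH:6]=[O:5])=[C:8](C)C)cc1`

Taken from left to right as drawn, the one reaction is a four-electron ring opening of a 2H-oxete and so is the other.

The trifluoroacetyl member and the 4-methylphenyl member both start from a four-membered ring of one oxygen and three carbons. Its atoms run O5, C6, C1, C8 and back to O5: C6 carries a hydrogen, C6 and C1 share the double bond, and C8 holds two methyl groups. The right-hand side of each has an open chain in place of that ring: C1 bears C6 as an aldehyde carbon and is double-bonded to C8. O5-C8 breaks, and the ring is gone with it. O5-C6 rises to a double bond, C1-C8 rises to a double bond, and C6-C1 drops to a single bond. The one group changed between the two members stands on C1: a trifluoroacetyl group, bound through its carbonyl carbon, in the one, and a 4-methylphenyl group, bound through a ring carbon, in the other. On the left-hand side and on the right-hand side alike, it sits directly on an atom whose bonds change, with C6 and C8 as neighbours, and O5 is bonded to neither C1 nor the group.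

Either member's reaction energy is a difference between the reactant and the product, each at its lowest located minimum: right-hand side less left-hand side; the same structures, those optimised at B3LYP-D3(BJ)/def2-SVP, are used at both levels; lower means further towards the negative; at 1.0 kcal/mol or less apart, two reaction energies are too close to call; the reaction energies compared are electronic ones, for the gas phase. The trifluoroacetyl member has a reaction energy of -13.3 kcal/mol at B3LYP-D3(BJ)/def2-SVP, the 4-methylphenyl member one of -19.3 kcal/mol; the difference comes to 6.0 kcal/mol, and the lower value belongs to the 4-methylphenyl member. At B3LYP-D3(BJ)/def2-TZVP the trifluoroacetyl member shows a reaction energy of -13.0 kcal/mol, the 4-methylphenyl member one of -20.3 kcal/mol; the two differ by 7.3 kcal/mol, with the 4-methylphenyl member the lower. Subtracting the trifluoroacetyl member's reaction energy from the 4-methylphenyl member's gives the energy of a formal exchange: the 4-methylphenyl member's reaction forwards, the trifluoroacetyl member's backwards. Putting B3LYP-D3(BJ)/def2-TZVP in place of B3LYP-D3(BJ)/def2-SVP shifts the trifluoroacetyl member's reaction energy by +0.3 kcal/mol and the 4-methylphenyl member's by -1.0 kcal/mol: the difference goes from -6.0 kcal/mol to -7.3 kcal/mol, a change of 1.3 kcal/mol. For this class the count runs over 368 pairs, which draw on 264 reactions: one reaction energy shifts by 0.9 kcal/mol and a pair's difference by 0.6 kcal/mol (median sizes); in eight pairs out of ten the difference changes by 1.2 kcal/mol at most; a lower member is named at B3LYP-D3(BJ)/def2-SVP in 303 pairs; at B3LYP-D3(BJ)/def2-TZVP that member stays lower in 286, gives way in none, and the call is too close in 17; this pair was itself counted. Looking ahead to the next pair of this class, no correction is applied: the difference at B3LYP-D3(BJ)/def2-SVP is taken over at B3LYP-D3(BJ)/def2-TZVP, and eight times out of ten that misses by 1.2 kcal/mol or less; the ranking is kept in 286 of 303 ranked pairs; the 0.6 kcal/mol of a difference compares with 0.9 kcal/mol for a reaction energy on its own: larger, though not double; what is measured is the change of level, not the error of either level. The rule, applied to this pair, misses by 1.3 kcal/mol, outside the 1.2 kcal/mol allowed; the 4-methylphenyl member stays the lower member, at B3LYP-D3(BJ)/def2-SVP and at B3LYP-D3(BJ)/def2-TZVP.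

How often such an estimate holds was counted on some computed cases of the class; for further cases it may hold less often.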